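Look first at what is drawn: `COC(=O)c1c(C)cc(OC(=O)c2c(O)c(/C=N/NC(=O)COc3ccc4ccccc4c3)c(OC[CH:1]=[CH2:7])[c:5]c2C)c(C)c1O>>COC(=O)c1c(C)cc(OC(=O)c2c(O)c(/C=N/NC(=O)COc3ccc4ccccc4c3)c3[c:5](c2C)[CH2:7][CH:1]CO3)c(C)c1O`. C5 is a ring carbon bearing no hydrogen and no substituent. One of its neighbours carries a methyl group, and the other carries the allyl ether oxygen. That oxygen is joined through a methylene group to C1, and C1 is doubly bonded to the terminal carbon C7. The same ring also bears a hydroxyl group, a hydrazone chain and an ester group.

What has to change? C7-C5 forms, and C7-C1 turns into a single bond. In the product, C1 is the radical carbon. In kind, the step is a six-membered ring closure by an aryl radical on an allyl group.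

What would you forecast from these structures alone? The forecaster judged aryl radicals to be very reactive. It expected a strongly exothermic step with an early transition state. The main cost should be geometric, with the tether bending until C7 reached the radical orbital at C5. The forecaster expected addition to a terminal alkene to be cheap in itself; it reasoned that the ring constraint and the lost conjugation of the ether oxygen would add to that. The forecaster expected the forming bond to be long at the saddle point, since that state should be early; the tether might compress it slightly.

Now set the pictures side by side. The alkene carbons show a C7-C1 length of 1.32 Å at the reactant end of the path. How long is the forming bond? The calculation finds C7-C5 measuring 2.31 Å at the transition state, beside C7-C1 measuring 1.35 Å in the transition structure. The forecast of 2.27 Å for C7-C5 was 0.04 Å too short. The new ring bond appears with a C7-C5 distance of 1.51 Å at the product end, beside C7-C1 measuring 1.48 Å at the product end.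

How high is the barrier? The source of energies and geometries is OrbMol v2, a neural network potential. The zero is the starting minimum, in gas-phase electronic energy. The step costs a barrier of 8.4 kcal/mol. The blind forecast of 8.0 kcal/mol for the barrier was 0.4 kcal/mol too low. And the product side? The step closes with a -37.9 kcal/mol reaction energy, from one end of the path to the other. The path began from a single initial conformer. The potential was fitted to ωB97M-V/def2-TZVPD.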